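Groups first, straight off the drawing: `C[C:9]#[N+:4][CH2-:6].C[C:7]#[C:1]Br>>C[C:9]1=[N:4][CH2:6][C:1](Br)=[C:7]1C`. As drawn, from left to right, this step is a 1,3-dipolar cycloaddition of a nitrile ylide to an alkyne.

In the ylide `C[C:9]#[N+:4][CH2-:6]` the chain runs from a methyl group through C9 and N4 to C6. C9 carries that methyl group and is triply bonded to N4. N4 has the formal positive charge and has no substituent beyond its two carbon neighbours. C6 is a methylene end with two hydrogens and the formal negative charge, and the molecule as a whole is neutral.

In the alkyne `C[C:7]#[C:1]Br` the triple bond C7-C1 has one group at each end: C7 carries a methyl group and C1 carries bromine. Neither alkyne carbon has a hydrogen. The reacting atoms are therefore C9 and C6 of the ylide, with N4 between them, and C7 and C1 of the alkyne.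

Two bonds form. C9-C7 joins the two methyl-bearing carbons, and C6-C1 joins the methylene end to the bromine-bearing carbon. No bond breaks as drawn, and no atom leaves. C7-C1 is drawn triple in the alkyne and double in the product.

The product `C[C:9]1=[N:4][CH2:6][C:1](Br)=[C:7]1C` holds a five-membered ring of four carbons and one nitrogen, and it has no formal charges. C9 now bears its methyl group, the new bond to C7 and a double bond to N4. C6 is a methylene group between N4 and C1. C1 bears bromine and the new bond to C6, and C7 bears its methyl group.

Both barriers count from the separated molecules, at B3LYP-D3(BJ)/def2-SVP in the gas phase, with geometries and harmonic frequencies of that level; in this class two molecules meet at the saddle point. Zero-point energy is what a molecule's vibrations keep at absolute zero; a barrier takes in its change from starting point to saddle point. In electronic energy 6.5 kcal/mol, with zero-point energy 7.4 kcal/mol: this reaction's correction comes to +0.9 kcal/mol. Over 31 counted reactions of the class: a median of +0.7 kcal/mol, +0.4 kcal/mol to +1.1 kcal/mol for four in five. Adding 0.7 kcal/mol to the electronic barrier of each of these reactions gave the one with zero-point energy to within 0.4 kcal/mol in at least four cases in five: the margin to keep. This reaction's own sum, 7.2 kcal/mol, misses the computed 7.4 kcal/mol by 0.2 kcal/mol: inside the margin.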